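`COCc1cc[c:2]([N:4]=[N+:6]=[N-:3])[n:1]c1`

N1-N3 forms: that is the one new bond to make here, and it joins the ring nitrogen N1 to the terminal azide nitrogen N3. No bond breaks as drawn. C2-N4, the link between the ring and the azide chain, is drawn single in the reactant and gains double-bond character in the same step. N6-N3 stays a bond between the same two atoms, but it moves from an open chain into a ring.

Now the reactant, `COCc1ccc(N=[N+]=[N-])nc1`. It is a pyridine, a six-membered ring with one nitrogen, and it carries two substituents. With labels it reads `COCc1cc[c:2]([N:4]=[N+:6]=[N-:3])[n:1]c1`. The azide group sits on C2, right next to the ring nitrogen N1. Its chain runs N4, N6, N3, with a formal plus charge on N6 and a formal minus charge on N3. The other ring neighbour of C2 is a carbon bearing hydrogen. The other ring neighbour of N1 is also a carbon bearing hydrogen, and the next atom along from it carries the methoxymethyl group. That substituted carbon stands opposite C2 in the ring. The methoxymethyl group is joined through its methylene carbon, and none of its bonds change.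

The product, `COCc1ccc2nnnn2c1`, is bicyclic: a five-membered ring fused to a six-membered ring, with no formal charges as drawn. With labels it reads `COCc1cc[c:2]2[n:4][n:6][n:3][n:1]2c1`. The new ring runs C2, N4, N6, N3, N1 and shares C2 and N1 with the old pyridine ring. N1 is now the fusion nitrogen, bonded to three ring neighbours. The methoxymethyl group stays on the same carbon of the six-membered ring, opposite C2.

For this reaction's class there is a card, counted over 53 reactions that we computed ourselves; as drawn, each is an azide-tetrazole ring closure, and each has a path that joins its two ends; all of them start from a 2-azidopyridine with a group at position 5. At ωB97M-V/def2-TZVP//B3LYP-D3(BJ)/def2-SVP in the gas phase, all energies are electronic; a barrier counts from the minimum at the reactant end of the path. The card's median barrier is 20.2 kcal/mol, and eight of ten of its barriers lie between 19.9 kcal/mol and 20.5 kcal/mol. The card's test on itself: each member is left out in turn and given the median of the others; the mean absolute error is 0.2 kcal/mol, and 100% of the estimates lie within two kcal/mol. For this reaction the estimate, the median of the other members, is 20.2 kcal/mol. The calculation gives a barrier of 19.9 kcal/mol. That lies at the lower edge of the span of the card's middle eight tenths. The estimate came out 0.3 kcal/mol too high, a miss about as large as the card's mean error of 0.2 kcal/mol. At the saddle point, N1-N3: between 1.97 Å and 1.98 Å in eight of ten of the card's reactions, 1.98 Å by the card's estimate, 1.98 Å in the calculation. The saddle point is early, judged by how far the bond changes have come.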